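At the reactant end of the path, two partners form a complex, and every bond in it stands as drawn on the left of the reaction `O=C[c:1]1nc[cH:3][n:9][n:6]1.CC(C)(C)C[C:5]#[CH:4]>>CC(C)(C)C[c:5]1[c:1](C=O)nc[cH:3][cH:4]1.[N:9]#[N:6]`. One partner, `O=C[c:1]1nc[cH:3][n:9][n:6]1`, is a six-membered ring with three nitrogen atoms. Its atom C1 bears the formyl group and is bonded to N6, N6 is bonded to N9, and N9 is bonded to C3, which carries a hydrogen. The remaining ring nitrogen stands between C1 and an unlabelled ring carbon, and that carbon is bonded to C3. The other partner, `CC(C)(C)C[C:5]#[CH:4]`, is a terminal alkyne: C4 carries a hydrogen, and C5 carries a methylene group with a tert-butyl group on it.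

Comparing the two sides of the drawing gives the account of the bonds. Two bonds form, C1-C5 and C3-C4, and two bonds break, C1-N6 and N9-C3. The pair N6 and N9 leaves the ring as dinitrogen, `N#N`. The other product is `CC(C)(C)C[c:5]1[cH:4][cH:3]cn[c:1]1C=O`. The ring of that molecule has six members, one of them nitrogen. In it C1 still bears the formyl group and is bonded to C5, which carries the alkyl chain, and C4 is bonded to C3.

As drawn, from left to right, this step is a Diels-Alder reaction of a triazine or pyridazine with an alkyne in which dinitrogen leaves in the same kinetic step. From the saddle point the path followed at this level leads down to the aromatic ring and dinitrogen and passes the bicyclic adduct's geometry without stopping at a minimum. Unless the sentence names something else, read every energy as electronic energy at B3LYP-D3(BJ)/def2-SVP in the gas phase and every barrier as measured from the complex of the two partners. By bond order is meant the Wiberg bond order in the IAO basis.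

Where on the path does the transition state lie? The transition state comes at 18% of the stretch of the path in which the bonds change. The atoms to look at there are the four carbons C1, C3, C4 and C5 and the two nitrogens N6 and N9. 18% of the way along the stretch of the path in which the bonds change, the electronic energy at B3LYP-D3(BJ)/def2-SVP in the gas phase lies 26.1 kcal/mol above the complex of the two partners; C1-C5 measures 2.44 Å (bond order 0.24), C3-C4 measures 1.99 Å (0.44), C1-N6 measures 1.38 Å (1.23), N9-C3 measures 1.39 Å (1.21).

How high is the climb to this saddle point? The calculation gives a barrier of 26.1 kcal/mol in electronic energy above the complex of the two partners at B3LYP-D3(BJ)/def2-SVP in the gas phase. Beside it the calculation places a barrier of 28.6 kcal/mol in electronic energy above the complex of the two partners at ωB97M-V/def2-TZVP//B3LYP-D3(BJ)/def2-SVP in the gas phase.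

Measured by bond order, what is the position of the transition state? At the transition state the four forming and breaking bonds stand, on average, at 20% of their change in bond order; under 40% counts as early and over 60% as late, so it is early; the per cent of the stretch measures something else, the place on the way.

Do the four bonds change together or one after the other? Along the path C3-C4 changes before C1-N6, and along the path C1-C5 changes before N9-C3. Of the breaking pair, along the path C1-N6 and N9-C3 change together. The path runs in two stages through a single transition state, with no minimum between them.

The two bonds that tie the nitrogen pair to the ring, C1-N6 and N9-C3, are the ones to look at next. 76% of the way along the stretch of the path in which the bonds change, the electronic energy at B3LYP-D3(BJ)/def2-SVP in the gas phase lies 23.2 kcal/mol below the complex of the two partners; C1-C5 measures 1.48 Å (bond order 1.11), C3-C4 measures 1.46 Å (1.16), C1-N6 measures 1.89 Å (0.43), N9-C3 measures 1.83 Å (0.49). The path goes on beyond the point at 76% of that stretch: the energy there is still 69.6 kcal/mol above the minimum at the product end of the path. The step has a reaction energy that comes to -92.8 kcal/mol in electronic energy between the minima at the two ends of the path at B3LYP-D3(BJ)/def2-SVP in the gas phase.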